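The drawing `Clc1cccc([N:6]=[N+:1]=[N-:4])c1.C1C[CH:8]=[CH:9]O1>>Clc1cccc([N:6]2[N:1]=[N:4][C@@H:8]3CCO[C@H:9]23)c1` shows an aryl ring with a meta chlorine on N6 of the azide, while the terminal nitrogen N4 bears no substituent. In the cyclic ether, the ring oxygen is bonded to C9 and a methylene group to C8. Between the two sides, N6-C9 forms and N4-C8 forms, so a new ring closes across C8 and C9. C9-C8 drops to a single bond, and N6-N1 drops to a single bond. The step drawn here, read from left to right, is a 1,3-dipolar cycloaddition of an azide to an alkene.

From the structures alone, one would expect the meta chlorine to lower the acceptor orbital of the azide. The forecaster judged the alkene a strong donor, and it expected a barrier somewhat below that of a plain alkene. The reaction should be clearly exothermic because one pi bond and part of the azide pi system give way to two new sigma bonds.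

To put numbers on these questions, energies are given in electronic energy at ωB97M-V/def2-TZVP//B3LYP-D3(BJ)/def2-SVP in the gas phase and a barrier is counted from the separated molecules, unless something else is named. How high is the saddle point? The calculation gives a barrier of 15.9 kcal/mol at ωB97M-V/def2-TZVP//B3LYP-D3(BJ)/def2-SVP in the gas phase, in electronic energy, above the separated molecules. On that height, the blind forecast of 15.0 kcal/mol for the barrier in electronic energy above the separated molecules at ωB97M-V/def2-TZVP//B3LYP-D3(BJ)/def2-SVP in the gas phase was 0.9 kcal/mol too low, which counts as a hit.

The separated molecules are one zero of the count. The minimum at the reactant end of the path is another, and the two partners sit together there. From that minimum the calculation arrives at a barrier of 19.9 kcal/mol at ωB97M-V/def2-TZVP//B3LYP-D3(BJ)/def2-SVP in the gas phase, in electronic energy, above the complex of the two partners. Counted from the complex of the two partners the barrier in electronic energy at B3LYP-D3(BJ)/def2-SVP in the gas phase is 6.4 kcal/mol higher than counted from the separated molecules. The depth of the complex is no sharp number here: in a double-zeta basis close partners borrow each other's basis functions, and that lowers both the complex and the transition state by a few kcal/mol against the separated molecules.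

The method applied to fixed structures is the next thing to vary. The structures stay as they are while each energy is evaluated anew. Keeping the structures of the saddle point and of the minima on both sides as B3LYP-D3(BJ)/def2-SVP gave them, the barrier in electronic energy above the separated molecules in the gas phase is 8.8 kcal/mol at B3LYP-D3(BJ)/def2-SVP, 13.5 kcal/mol at B3LYP/6-31G(d), 13.3 kcal/mol at M06-2X/6-31G(d), 14.5 kcal/mol at ωB97X-D/6-311+G(d,p) and 15.9 kcal/mol at ωB97M-V/def2-TZVP. Leaving the geometry's own level is a step of its own. In electronic energy in the gas phase, the change from B3LYP-D3(BJ)/def2-SVP to B3LYP/6-31G(d)//B3LYP-D3(BJ)/def2-SVP raises the barrier, counted from the separated molecules, by 4.7 kcal/mol. In the same way, in electronic energy in the gas phase, the change from B3LYP-D3(BJ)/def2-SVP to M06-2X/6-31G(d)//B3LYP-D3(BJ)/def2-SVP raises the barrier, counted from the separated molecules, by 4.5 kcal/mol. Finally, in electronic energy in the gas phase, the change from B3LYP-D3(BJ)/def2-SVP to ωB97X-D/6-311+G(d,p)//B3LYP-D3(BJ)/def2-SVP raises the barrier, counted from the separated molecules, by 5.7 kcal/mol.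

The step ends with a -33.5 kcal/mol reaction energy at ωB97M-V/def2-TZVP//B3LYP-D3(BJ)/def2-SVP in the gas phase, in electronic energy, between the minima at the two ends of the path. Beside it stands a -28.5 kcal/mol reaction energy at B3LYP-D3(BJ)/def2-SVP in the gas phase, in electronic energy, between the minima at the two ends of the path. The calculation also holds a -37.6 kcal/mol reaction energy at ωB97M-V/def2-TZVP//B3LYP-D3(BJ)/def2-SVP in the gas phase, in electronic energy, between the separate, relaxed molecules of the two sides. The blind forecast of -30.0 kcal/mol for the reaction energy in electronic energy between the separate, relaxed molecules of the two sides at ωB97M-V/def2-TZVP//B3LYP-D3(BJ)/def2-SVP in the gas phase was 7.6 kcal/mol too high.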